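`Br[C:3]#[N+:1][O-:8].COC[CH:7]=[CH2:4]>>COC[C@H:7]1[C:3](Br)=[N:1][O:8][CH2:4]1`

`[CH:3]#[N+:1][O-:8].COC[CH:7]=[CH2:4]>>COC[C@@H:7]1[CH:3]=[N:1][O:8][CH2:4]1`

The pair shown is made of two reactions of a single class: from left to right as drawn, a 1,3-dipolar cycloaddition of a nitrile oxide to an alkene each time.

The single change between the two structures is the group on C3: a bromine atom in the bromo member, a hydrogen atom in the hydrogen member. The left-hand side of each reaction holds two molecules: the nitrile oxide, a chain of C3, N1 and O8 with a positive formal charge on N1 and a negative one on O8, and an alkene with its double bond between C7 and C4 and a methoxymethyl group on C7. The right-hand side holds one molecule with a ring of five atoms, C3, N1, O8, C4 and C7, and no formal charges. In both members, C3-C7 and O8-C4 are new bonds on the right-hand side. C3-N1, a triple bond on the left, drops to a double bond, and C7-C4 drops to a single bond. The changed group is bonded to C3 on each side, directly on an atom whose bonds change: on the left at the carbon end of the nitrile oxide, on the right on the ring carbon joined to N1 and C7.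

Lower means more negative or less positive, and a lower member is named only where the two differ by more than 1.0 kcal/mol; right-hand side less left-hand side, taken between the separate, relaxed molecules of the two sides: that is either member's reaction energy; only the level changes; the reaction energies stay electronic and in the gas phase; the four numbers rest on the structures optimised at B3LYP-D3(BJ)/def2-SVP.

The bromo member's reaction energy at B3LYP-D3(BJ)/def2-SVP amounts to -52.1 kcal/mol, the hydrogen member's to -43.2 kcal/mol: a difference of 8.9 kcal/mol, and the bromo member lies lower.

At ωB97M-V/def2-TZVP, -58.4 kcal/mol is computed as the reaction energy of the bromo member, -49.2 kcal/mol as that of the hydrogen member, so that the bromo member lies 9.2 kcal/mol lower.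

The difference, the hydrogen member's reaction energy less the bromo member's, is itself a reaction energy: that of a formal exchange, the hydrogen member's reaction run forwards and the bromo member's run backwards.

As the level changes, the bromo member's reaction energy shifts by -6.3 kcal/mol, the hydrogen member's by -6.0 kcal/mol; with its sign, the difference is +8.9 kcal/mol before and +9.2 kcal/mol after the change, 0.3 kcal/mol apart.

The count for this class covers 865 pairs built from 961 reactions: 0.5 kcal/mol is the median size of a difference's change, 7.1 kcal/mol that of a reaction energy's shift; in eight pairs out of ten the change is 1.1 kcal/mol or less; of 624 pairs with a lower member at B3LYP-D3(BJ)/def2-SVP, that member is still the lower at ωB97M-V/def2-TZVP in 542, the other one in none, and the call is too close in 82; this pair was itself counted.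

Looking ahead to the next pair of this class, no correction is applied: the difference at B3LYP-D3(BJ)/def2-SVP is taken over at ωB97M-V/def2-TZVP, and eight times out of ten that misses by 1.1 kcal/mol or less; of the 624 ranked pairs the ranking survives in 542; the 0.5 kcal/mol of a difference compares with 7.1 kcal/mol for a reaction energy on its own: at least double; the counts compare one setting with the other and give no verdict on either level.

Carried over unchanged, this pair's difference would be off by 0.3 kcal/mol, within the 1.1 kcal/mol allowed; the bromo member stays the lower member, at B3LYP-D3(BJ)/def2-SVP and at ωB97M-V/def2-TZVP.

How often such an estimate holds was counted on some computed cases of the class; for further cases it may hold less often.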